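`C/[CH:7]=[CH:5]/[CH2:4][O:3]/[CH:2]=[CH:6]/C1CCCC1>>C[C@@H:7]([CH:5]=[CH2:4])[C@H:6](C1CCCC1)[CH:2]=[O:3]`

`C/[CH:7]=[CH:5]/[CH2:4][O:3]/[CH:2]=[CH:6]/C1CC1>>C[C@H:7]([CH:5]=[CH2:4])[C@@H:6](C1CC1)[CH:2]=[O:3]`

Read from left to right, both reactions drawn here are of one class: each is a Claisen-type [3,3]-sigmatropic rearrangement of an allyl vinyl or allyl aryl ether, sulfide or amine.

What stays the same in the cyclopentyl member and the cyclopropyl member is the reacting framework. Each reactant is an ether in which O3 joins an allyl chain through C4 and a vinyl unit through C2. The allyl chain runs from the methylene carbon C4 through C5 to C7, with a double bond between C5 and C7 and a methyl group on C7. The vinyl unit has its double bond between C2 and C6. Both double bonds are drawn trans. In both reactions C6-C7 forms and O3-C4 breaks, in the same step. C2-O3 rises to a double bond, as does C4-C5; C6-C2 drops to a single bond, as does C5-C7. The one group that is changed sits directly on C6, an atom of the new bond: the cyclopentyl member carries a five-membered carbon ring there, the cyclopropyl member a three-membered one. Each product is an aldehyde: C2 bears O3 as its carbonyl oxygen and is bonded to C6, which holds the ring group. C6 is bonded to C7, which bears the methyl group and a terminal vinyl group made up of C5 and C4.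

Gaps of 1.0 kcal/mol or less are left uncalled; the energies in both media rest on the geometries optimised in the gas phase; the two barriers have one kind of zero: the reactant at its lowest located minimum; every barrier below is an electronic energy at B3LYP-D3(BJ)/def2-SVP. In the gas phase, the cyclopentyl member has a barrier of 31.2 kcal/mol and the cyclopropyl member one of 28.6 kcal/mol; the gap is 2.6 kcal/mol, and the lower barrier is the cyclopropyl member's. In a conductor-like polarizable continuum model of acetonitrile one finds a barrier of 29.3 kcal/mol for the cyclopentyl member and of 26.8 kcal/mol for the cyclopropyl member; the cyclopropyl member's is the lower by 2.5 kcal/mol. With the change of medium the cyclopentyl member's barrier moves by -1.9 kcal/mol and the cyclopropyl member's by -1.8 kcal/mol; with its sign, as the cyclopropyl member's barrier less the cyclopentyl member's, the gap reads -2.6 kcal/mol and then -2.5 kcal/mol: a move of 0.1 kcal/mol. Among 1,479 counted pairs that 1,517 reactions of the class form, a single barrier moves by a median of 1.3 kcal/mol, the gap of a pair by a median of 0.4 kcal/mol, signs left aside; eight of ten gaps keep within 1.0 kcal/mol; of the 855 pairs whose gap is called in the gas phase, the order is kept in the conductor-like model of acetonitrile by 730, turned round by 1 and too close to call for 124; the count holds this pair too. With a further pair of the class in view, the gap in the gas phase stands for the gap in the conductor-like model of acetonitrile, give or take 1.0 kcal/mol in eight cases of ten; against a gap's 0.4 kcal/mol, a barrier's own median move is 1.3 kcal/mol: twice as much or more; the 1.0 kcal/mol comes from the spread of the gaps' moves and holds nothing of the error of the continuum model. Here the gap moves by 0.1 kcal/mol and so lies within the 1.0 kcal/mol that eight of ten keep; the order of the two holds, with the cyclopropyl member the lower in the gas phase as in the conductor-like model of acetonitrile.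

How often such an estimate holds was counted on some computed cases of the class; for further cases it may hold less often.

Each member's transition state is a boat; the chair paths are not compared here.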